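Student: In `O=[S@:2]1[CH2:1][C:6](c2ccccc2F)=[CH:8][CH2:4][O:5]1>>O=[S:2]=[O:5].Fc1ccccc1[C:6](=[CH2:1])[CH:8]=[CH2:4]`, how high is the barrier, and what does the transition state look like?

Tutor: Good question, and we will take it slowly, starting where the forecaster started. On seeing these structures, the forecaster thought of one cyclic shift of electrons running round the ring. Let us read that ring before anything else. It has six atoms: S2, C1, C6, C8, C4 and O5. The fluorophenyl group stands on C6, C6 and C8 share the ring's double bond, and S2 carries a second oxygen outside the ring. Now look to the right of the arrow. There S2 and O5 have left as `O=[S:2]=[O:5]`, and C1, C6, C8 and C4 remain as the carbon chain of `[CH2:4]=[CH:8][C:6](=[CH2:1])c1ccccc1F`. Two bonds break as drawn, C1-S2 and C4-O5. C1-C6 and C8-C4 each rise to a double bond, C6-C8 drops to a single bond, and O5-S2 rises to a double bond.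

As drawn, from left to right, this step is a retro-hetero-Diels-Alder loss of sulfur dioxide from a sultine to a diene.

With the drawing read, we can follow the reasoning made from it. The forecaster reasoned that the new sulfur-oxygen double bond would help drive the step. It argued that sulfur dioxide would be a comfortable fragment to release, and from that it guessed a figure for the barrier. Then come the two bonds that go. The forecaster pictured C1-S2 as long and weak and C4-O5 as shorter and stronger. Both should be stretched at the transition state, and neither should be fully broken. The forecaster guessed a length for each of them. The diene should be only partly formed at that point, so the forecaster judged the transition state to be central.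

Hold those thoughts while we turn to the calculation, one question at a time. We begin with geometry and leave the energy for the end. Take the bond to sulfur. The optimised structure has C1-S2 measuring 1.89 Å at the reactant end of the path, and the saddle point has C1-S2 measuring 2.26 Å at the transition state. The forecast of 2.45 Å for C1-S2 is 0.19 Å longer than the calculated value.

Move round the ring to the oxygen. Here the calculation has C4-O5 measuring 1.44 Å at the reactant end of the path, and then C4-O5 measuring 2.00 Å at the transition state. The forecast of 2.05 Å for C4-O5 is 0.05 Å longer than the calculated value and counts as a hit.

Lengths are one measure of a changing bond, and there is another. By bond order is meant the Wiberg bond order in the IAO basis, by charge the IAO charge, at B3LYP-D3(BJ)/def2-SVP. The transition state is exo, and its reacting atoms form a ring of six atoms. Within that ring the two breaking bonds stand at a C1-S2 bond order of 0.43 at the transition state and a C4-O5 bond order of 0.37. Along the carbon chain the same structure shows a C1-C6 bond order of 1.36, a C8-C4 bond order of 1.45 and a C6-C8 bond order of 1.38. At the sulfur end stands an O5-S2 bond order of 1.12. Now put the breaking bonds on a scale from reactant to product. C1-S2 has covered 49% of the way to its product bond order, and C4-O5 has covered 60% of the way to its product bond order. The two breaking bonds have made 55% of their change in bond order on average. The step has a synchronicity of 0.91 at the transition state. The blind forecast that the transition state would be central holds: the saddle point is central.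

What about the path as a whole? The path has a single stage. You may also like to see where the charge sits on the atoms of one breaking bond. The calculation has O5 with a charge of -0.56 e at the reactant end of the path, and O5 with a charge of -0.68 e at the transition state. Its partner across that bond appears as C4 with a charge of -0.06 e at the reactant end of the path, and C4 with a charge of -0.13 e at the transition state.

That leaves your first question, the height. What follows is electronic energy at ωB97M-V/def2-TZVP on geometries from B3LYP-D3(BJ)/def2-SVP in the gas phase wherever nothing else is named, with each barrier counted from the minimum at the reactant end of the path. Across the whole step the calculation arrives at a reaction energy in electronic energy between the minima at the two ends of the path at ωB97M-V/def2-TZVP//B3LYP-D3(BJ)/def2-SVP in the gas phase that comes to 4.0 kcal/mol. For the climb to the saddle point it gives a 24.0 kcal/mol barrier in electronic energy above the minimum at the reactant end of the path at ωB97M-V/def2-TZVP//B3LYP-D3(BJ)/def2-SVP in the gas phase. The blind forecast of 29.0 kcal/mol for the barrier in electronic energy above the minimum at the reactant end of the path at ωB97M-V/def2-TZVP//B3LYP-D3(BJ)/def2-SVP in the gas phase lies 5.0 kcal/mol over the calculated value.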